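Which bonds have to be made in `O=[N+]([O-])c1cccc([N:1]=[N+:8]=[N-:3])c1.C[C:9]#[C:7]Br>>C[c:9]1[n:3][n:8][n:1](-c2cccc([N+](=O)[O-])c2)[c:7]1Br`? Two: N1-C7 and N3-C9. And which have to be broken? None outright, as drawn. The step drawn here, read from left to right, is a 1,3-dipolar cycloaddition of an azide to an alkyne.

Start with the azide. Its three nitrogens form a chain that runs N1, N8, N3. N1 carries the benzene ring, and that ring has a nitro group meta to N1. N8, in the middle, is drawn with a formal positive charge, and N3, at the free end, with a formal negative charge. N8-N3 is drawn as a double bond.

What about the other molecule? C7-C9 is its triple bond, C7 carries a bromine atom and C9 carries a methyl group.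

Which end meets which? N1, the nitrogen with the benzene ring, bonds to C7, the carbon with the bromine. N3 bonds to C9, the carbon with the methyl group.

What is new in the product? A five-membered ring of three nitrogens and two carbons, closed by N1-C7 and N3-C9. N8-N3 and C7-C9 are now ring bonds, and the formal charges on N8 and N3 are gone. The benzene ring on N1 and the bromine on C7 stand on neighbouring ring atoms, and the methyl group on C9 stands next to N3.

One level throughout, B3LYP-D3(BJ)/def2-SVP, gas phase, geometries and harmonic frequencies included; in this class two molecules meet at the saddle point; each barrier is taken from the separated molecules. A barrier with zero-point energy is the electronic barrier plus the change in the energy that vibrations retain at absolute zero. +0.5 kcal/mol: that is the correction of this step, whose barrier is 15.3 kcal/mol in electronic energy and 15.8 kcal/mol with zero-point energy. The class is counted over 177 steps: their median correction is +0.7 kcal/mol, and four in five of them fall between +0.5 kcal/mol and +0.9 kcal/mol; the step told here lies at the lower end of that range. On a further step of the class add 0.7 kcal/mol to the electronic barrier and keep a margin of 0.2 kcal/mol: that held in at least four of five counted steps. Here: 15.3 kcal/mol plus 0.7 kcal/mol makes 16.0 kcal/mol, against 15.8 kcal/mol computed: 0.2 kcal/mol apart, inside the margin.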